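Read as drawn, `CC(=O)/[CH:6]=[N+:8](/C)[O-:2].N#C[C:1](C#N)=[CH2:7]>>CC(=O)[C@H:6]1[N:8](C)[O:2][C:1](C#N)(C#N)[CH2:7]1` carries an acetyl group on C6 and a methyl group on N8 of one molecule, and two cyano groups on C1 of the other. The step drawn here, read from left to right, is a 1,3-dipolar cycloaddition of a nitrone to an alkene. The nitrone `CC(=O)/[CH:6]=[N+:8](/C)[O-:2]` has a double bond between C6 and N8, with the positive formal charge on N8 and the negative formal charge on O2, which is bonded to N8 alone. C6 bears one hydrogen beside the acetyl group, and the acetyl group and the methyl group stand trans across the C6-N8 double bond. The alkene `N#C[C:1](C#N)=[CH2:7]` has two carbons in its double bond: C1 holds both cyano groups, and C7 is a methylene end with two hydrogens. The reacting atoms are C6, N8 and O2 of the nitrone and C1 and C7 of the alkene. The carbon C6, with its acetyl group, meets the methylene end, and C6-C7 forms. The oxygen O2 meets the carbon with the two cyano groups, and O2-C1 forms. In the same step C6-N8 drops to a single bond, and C7-C1 drops to a single bond. At the saddle point the reacting atoms form a ring of five atoms, and the carbonyl of the acetyl group is s-trans to the reacting C6-N8 double bond. In `CC(=O)[C@H:6]1[N:8](C)[O:2][C:1](C#N)(C#N)[CH2:7]1` a new five-membered ring of C6, N8, O2, C1 and C7 stands, with N8 and O2 uncharged; C6 is a stereocentre that bears the acetyl group and one hydrogen, C1 bears O2 and the two cyano groups, and N8 keeps its methyl group. Counted from the complex of the two partners: electronic energies, gas phase, geometries from B3LYP-D3(BJ)/def2-SVP throughout. Counted from the separated molecules this step's barrier at B3LYP-D3(BJ)/def2-SVP is 1.5 kcal/mol: the two first bind to a complex 9.2 kcal/mol below them, and it is from that complex that the climb to the saddle point starts; so the barriers here count from it. The depth of the complex is no sharp number here: in a double-zeta basis close partners borrow each other's basis functions, and that lowers both the complex and the transition state by a few kcal/mol against the separated molecules. This step's barrier reads 10.7 kcal/mol at B3LYP-D3(BJ)/def2-SVP and 13.7 kcal/mol at B3LYP-D3(BJ)/def2-TZVP, a move by +3.0 kcal/mol. Its class, 386 steps computed alike, has a median of +2.5 kcal/mol for that change, with eight of ten from +1.7 kcal/mol to +3.1 kcal/mol: this step lies inside that span. For a next step of this class computed alike: add the class's median to the barrier at B3LYP-D3(BJ)/def2-SVP and allow for 0.8 kcal/mol: in eight of ten or more of these steps the sum lay that near the barrier at B3LYP-D3(BJ)/def2-TZVP. For this step the sum is 13.2 kcal/mol and the barrier at B3LYP-D3(BJ)/def2-TZVP 13.7 kcal/mol: 0.5 kcal/mol apart, within the allowance; with nothing added the two barriers lie 3.0 kcal/mol apart; this step is itself among the 386 steps counted.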